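How high is the barrier of the step `C=C[C:4]#[N+:8][O-:3].CC[CH:9]=[S:7]>>C=C[C:4]1=[N:8][O:3][C@@H:9](CC)[S:7]1`, and what does its transition state look like? The step drawn here, read from left to right, is a 1,3-dipolar cycloaddition of a nitrile oxide to a thiocarbonyl group. Partner A is `C=C[C:4]#[N+:8][O-:3]`, which bears O3, C4 and N8, and partner B is `CC[CH:9]=[S:7]`, which bears S7 and C9. Take the drawing atom by atom. A vinyl group stands on C4, and an ethyl group and a hydrogen stand on C9; N8 carries the formal plus charge and O3 the minus charge. Two bonds must form, C4-S7 and O3-C9, and they close a five-membered ring. S7-C9 drops to a single bond. C4-N8, drawn triple in partner A, stands double in the product.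

Does the path pass through an intermediate, or over one saddle point? The path runs in one stage, and the saddle point has a single imaginary frequency of 287i cm-1. How far apart are the reacting ends there? The optimised structure has lengths of 2.48 Å for C4-S7 and 2.33 Å for O3-C9 at the transition state. The finished ring has C4-S7 measuring 1.78 Å at the product end of the path and O3-C9 measuring 1.43 Å.

How much bonding do those distances carry? By bond order is meant the Wiberg bond order in the IAO basis, by charge the IAO charge, at B3LYP-D3(BJ)/def2-SVP. The calculation finds that the bond order of C4-S7 at the transition state, 0.26, and that of O3-C9, 0.22, are about the same, and the two forming bonds have made 24% of their change in bond order on average at the transition state. The transition state is early. And what of the bonds already present in the partners? The saddle point carries C4-N8 with a bond order of 2.11 at the transition state, S7-C9 with a bond order of 1.65 and N8-O3 with a bond order of 1.40.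

Which partner gives electrons? Partner A has given up 0.03 e of charge at the transition state, and partner B has taken up 0.03 e of charge at the transition state.

What does it cost to bend each partner into this shape? Barriers are counted from the separated molecules; unless something else is named they are given in electronic energy, in the gas phase, at ωB97M-V/def2-TZVP//B3LYP-D3(BJ)/def2-SVP. For the bending, the electronic distortion energy of partner B at B3LYP-D3(BJ)/def2-SVP in the gas phase, 2.7 kcal/mol, is smaller than that of partner A, 12.0 kcal/mol. Against that cost stands an electronic interaction energy of -16.3 kcal/mol between the two distorted partners at the transition state at B3LYP-D3(BJ)/def2-SVP in the gas phase.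

So how high is the climb? The calculation arrives at a barrier in electronic energy above the separated molecules at ωB97M-V/def2-TZVP//B3LYP-D3(BJ)/def2-SVP in the gas phase that comes to 2.4 kcal/mol. And where does the step end? Past the saddle point comes a -50.5 kcal/mol reaction energy in electronic energy between the separate, relaxed molecules of the two sides at ωB97M-V/def2-TZVP//B3LYP-D3(BJ)/def2-SVP in the gas phase.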